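The azide `N#CC[N:7]=[N+:8]=[N-:1]` carries a cyanomethyl group on N7, and N1 is its terminal nitrogen. The same azide serves both members. In the 2-fluorophenyl member, `N#CC[N:7]=[N+:8]=[N-:1].Fc1ccccc1C[C:3]#[CH:6]>>N#CC[n:7]1[n:8][n:1][c:3](Cc2ccccc2F)[cH:6]1`, N7 bonds to the terminal alkyne carbon C6 and N1 bonds to the internal alkyne carbon C3. C3 bears a methylene, and this methylene is attached to a benzene ring with fluorine on the neighbouring ring carbon. The benzyl member, `N#CC[N:7]=[N+:8]=[N-:1].c1ccc(CC[C:3]#[CH:6])cc1>>N#CC[n:7]1[n:8][n:1][c:3](CCc2ccccc2)[cH:6]1`, forms the same two bonds. Its C3 bears a chain of two methylenes that ends in an unsubstituted phenyl ring. Both members have a methylene on C3, and the change lies beyond it.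

The forecaster reasoned that neither ring was conjugated with the triple bond, and that electronic effects would reach C3 only inductively through the saturated linker. It reasoned that the nearer fluorinated ring would withdraw a little electron density from the alkyne. The forecaster thought that this would slightly raise the barrier of the 2-fluorophenyl member, since the azide was already somewhat electron-poor and relied on donation from the alkyne. The forecaster judged that a weak contact between the fluorine and the azide might partly offset this effect. It concluded that the two barriers would come out about the same, with the benzyl member very slightly lower.

The setting, unless another is named: electronic energy, ωB97M-V/def2-TZVP//B3LYP-D3(BJ)/def2-SVP, the gas phase, with a barrier measured from the complex of the two partners. The blind forecast that the two barriers would come out about the same does not hold: the barrier in electronic energy above the complex of the two partners at ωB97M-V/def2-TZVP//B3LYP-D3(BJ)/def2-SVP in the gas phase for the 2-fluorophenyl member, 24.7 kcal/mol, is lower than that for the benzyl member, 27.1 kcal/mol. As to the size of the gap, the blind forecast of 0.4 kcal/mol for the gap between the two barriers in electronic energy above the complex of the two partners at ωB97M-V/def2-TZVP//B3LYP-D3(BJ)/def2-SVP in the gas phase came out 2.0 kcal/mol too small. Read from one member to the other, the barrier in electronic energy above the complex of the two partners at ωB97M-V/def2-TZVP//B3LYP-D3(BJ)/def2-SVP in the gas phase of the 2-fluorophenyl member lies 2.4 kcal/mol below that of the benzyl member.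

The linker stands on C3, the carbon of the new N1-C3 bond, and the other new bond, N7-C6, closes at C6. By bond order is meant the Wiberg bond order in the IAO basis, at B3LYP-D3(BJ)/def2-SVP. In the optimised structure, N7-C6 at the transition state of the 2-fluorophenyl member, 2.22 Å, is longer than N1-C3, 2.18 Å. At the transition state of the 2-fluorophenyl member, N1-C3 and N7-C6 are about equally far along. Turning to the other member, N7-C6 at the transition state of the benzyl member, 2.20 Å, and N1-C3, 2.18 Å, are about the same, and N7-C6 and N1-C3 are about equally far along at the transition state of the benzyl member. Across the pair, the two members are about the same in the N7-C6 distance, the N1-C3 distance, the share of its change in bond order that N7-C6 has made and the share of its change in bond order that N1-C3 has made, all at the transition state. The transition state is early in both members. Both members end in a triazole, and the reaction energy in electronic energy between the minima at the two ends of the path at ωB97M-V/def2-TZVP//B3LYP-D3(BJ)/def2-SVP in the gas phase for the 2-fluorophenyl member, -69.4 kcal/mol, is lower than that for the benzyl member, -63.8 kcal/mol. The method used for the geometries yields a barrier for the 2-fluorophenyl member of 21.1 kcal/mol in electronic energy above the complex of the two partners at B3LYP-D3(BJ)/def2-SVP in the gas phase. The benzyl member there has a barrier for the benzyl member of 23.1 kcal/mol in electronic energy above the complex of the two partners at B3LYP-D3(BJ)/def2-SVP in the gas phase.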